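Student: What kind of step is this: `O=C(C(F)(F)F)[C:3]1=[CH:11][CH2:1][CH2:10][CH:8]=[CH:4]1.N#C/[CH:7]=[CH:2]\C#N>>O=C(C(F)(F)F)[c:3]1[cH:11][cH:1][cH:10][cH:8][cH:4]1.N#C[CH2:7][CH2:2]C#N`?

Tutor: We begin at the reactant end of the path, where every bond stands as drawn.

The step drawn here, read from left to right, is a transfer of two hydrogens from a dihydroarene to an alkene, drawn as one step.

On the left you have `O=C([C:3]1=[CH:11][CH2:1][CH2:10][CH:8]=[CH:4]1)C(F)(F)F`, a six-membered ring with C3 attached to a carbonyl group, which in turn bears a trifluoromethyl group. Walk round that ring from C3. C3 is double-bonded to C11, then come C1 and C10, the two saturated ring carbons, then C8, which is double-bonded to C4, and C4 closes the ring back onto C3. C1 carries H1 and C10 carries H10. The second molecule is `N#C/[CH:7]=[CH:2]\C#N`, in which C7 and C2 are joined by a double bond and each bears a cyano group, both cyano groups on the same side of that bond.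

Now read across the arrow. H1-C1 and C10-H10 break, while H1-C7 and H10-C2 form. So H1 must pass from C1 to C7, and H10 must pass from C10 to C2. C1 and C10 are neighbours in the ring, and C7 and C2 are neighbours in the alkene, so both hydrogens leave adjacent carbons and arrive on adjacent carbons. Bond orders are Wiberg bond orders in the IAO basis. The drawing also has C7-C2 dropping to a single bond, and C1-C10 gaining double-bond character as the ring on the right becomes a benzene ring.

With the structures in hand we can set out along the path. What follows is electronic energy at B3LYP-D3(BJ)/def2-SVP in the gas phase wherever nothing else is named, with each barrier counted from the complex of the two partners. Look at C7 and C2, the carbons that receive H1 and H10, and at the ring carbons C1 and C10 that hold them at the reactant end. At 24% of the stretch of the path in which the bonds change the electronic energy at B3LYP-D3(BJ)/def2-SVP in the gas phase is 19.1 kcal/mol above the complex of the two partners, with H1-C7 at 1.76 Å (bond order 0.11), H10-C2 at 1.78 Å (0.10), H1-C1 at 1.12 Å (0.80), C10-H10 at 1.12 Å (0.82).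

Where does the transition state lie? The transition state lies at 48% of the stretch of the path in which the bonds change. How high does it stand? The climb comes out as a 27.5 kcal/mol barrier in electronic energy above the complex of the two partners at B3LYP-D3(BJ)/def2-SVP in the gas phase, and beside it stands a 36.2 kcal/mol barrier in electronic energy above the complex of the two partners at ωB97M-V/def2-TZVP//B3LYP-D3(BJ)/def2-SVP in the gas phase. How far have the four bonds come there? Judged by how far the bond changes have come at the transition state, 41% on average (under 40% early, over 60% late), the transition state is central; the per cent of the stretch says where it lies on the way, which is another measure. How do H1-C7 and H10-C2 compare at that point, and H1-C1 and C10-H10? At the transition state, H1-C7 and H10-C2 are about equally far along, and at the transition state, H1-C1 and C10-H10 are about equally far along. And do the bonds of each pair change together or one after the other? Along the path H1-C7 and H10-C2 change together, and along the path H1-C1 and C10-H10 change together. The path runs in one stage.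

Now turn once more to H1 and H10, between the ring carbons C1 and C10 on one side and C7 and C2 on the other. At 77% of the stretch of the path in which the bonds change the electronic energy at B3LYP-D3(BJ)/def2-SVP in the gas phase is 2.4 kcal/mol below the complex of the two partners, with H1-C7 at 1.11 Å (bond order 0.81), H10-C2 at 1.11 Å (0.80), H1-C1 at 1.71 Å (0.10), C10-H10 at 1.70 Å (0.11). At 77% of that stretch the path is not yet at its end: the energy there lies 36.3 kcal/mol above the minimum at the product end of the path. The calculation finds a reaction energy in electronic energy between the minima at the two ends of the path at B3LYP-D3(BJ)/def2-SVP in the gas phase that comes to -38.7 kcal/mol.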